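Notes to self on the ring rearrangement `O=[C:8]1[C@@H]2[NH:9][C@@H:2]2[CH2:4]1>>O=[C:8]1[C@@H]([CH:2]=[CH2:4])[NH:9]1`. What the forecaster could see: the two drawn structures, the labels on the reacting atoms, the list of bonds that change, and which method and medium were asked about. What it could not see: any energy, any length, any bond order from the calculation.

Reading the drawing. The reactant `O=[C:8]1[CH2:4][C@H:2]2[NH:9][C@@H]12` has a four-membered ketone ring sharing one edge with a three-membered ring that holds the nitrogen. C8 is the carbonyl carbon and C4 is the methylene next to it. C2 is the ring-fusion carbon bonded to both C4 and N9. The other ring-fusion carbon carries no label, and it stays bonded to C8, to C2 and to N9 on both sides of the arrow. The bond C8-N9 forms. The bond C8-C4 breaks. The bond C2-N9 breaks. The bond C4-C2 rises to a double bond. What is left is `[CH2:4]=[CH:2][C@H]1[NH:9][C:8]1=O`, a three-membered ring made of C8, N9 and the unlabelled carbon, with a vinyl group hanging on that carbon. The reacting atoms C8, N9, C2 and C4 make a ring of four atoms at the saddle point.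

The forecast, in short. The forecaster reasoned that the carbonyl carbon could accept the nitrogen lone pair while its bond to the methylene gives way. It thought that opening the fused bicycle and making the alkene should push the step forward. The forecaster argued that the product ring is itself costly, so the step should not release much energy. The forecaster concluded that the saddle point should be late, with the new bond to nitrogen advanced and the bond from carbonyl carbon to methylene largely gone. The forecaster assumed that both distances would be stretched accordingly. It also expected a shift of this kind in small rings to carry its own price in barrier height.

Now the geometry of the optimised saddle point, beginning with the new bond. The structure has C8-N9 measuring 1.57 Å at the transition state, against C8-N9 measuring 1.35 Å at the product end of the path. The blind forecast of 2.05 Å for C8-N9 at the transition state came out 0.48 Å too long. Next the bond from the carbonyl carbon to the methylene: the minimum shows C8-C4 measuring 1.56 Å at the reactant end of the path, and the saddle point shows C8-C4 measuring 1.86 Å at the transition state. On that distance, the forecast of 2.15 Å for C8-C4 came out 0.29 Å too long. For completeness, the third bond goes from C2-N9 measuring 1.46 Å at the reactant end of the path to C2-N9 measuring 1.93 Å at the transition state. The saddle point carries a single imaginary frequency of 703i cm-1.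

How far have the bonds come? A convention before anything else: the bond orders are of Wiberg's kind, in the IAO basis and the charges are IAO charges, at B3LYP-D3(BJ)/def2-SVP. In the calculation C8-N9 has made 63% of its change in bond order at the transition state, and C8-C4 has made 41% of its change in bond order. For the aziridine bond, C2-N9 has made 61% of its change in bond order. The alkene in the making appears as C4-C2 with a bond order of 1.27. Across the set, the three forming and breaking bonds have made 55% of their change in bond order on average. Along the path the bonds change in one stage. As to where the saddle point sits, the blind forecast that the transition state would be late does not hold: the saddle point is central.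

Energies come at the end. Convention: energies are given in electronic energy at M06-2X/def2-TZVP//B3LYP-D3(BJ)/def2-SVP in the gas phase, unless something else is named, and a barrier is counted from the minimum at the reactant end of the path. The two minima are linked by a reaction energy of -0.5 kcal/mol in electronic energy between the minima at the two ends of the path at M06-2X/def2-TZVP//B3LYP-D3(BJ)/def2-SVP in the gas phase. The climb comes out as a barrier of 72.0 kcal/mol in electronic energy above the minimum at the reactant end of the path at M06-2X/def2-TZVP//B3LYP-D3(BJ)/def2-SVP in the gas phase. The blind forecast of 42.0 kcal/mol for the barrier in electronic energy above the minimum at the reactant end of the path at M06-2X/def2-TZVP//B3LYP-D3(BJ)/def2-SVP in the gas phase came out 30.0 kcal/mol too low.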